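On the left of `C=C/[CH:4]=[N+:8](\C)[CH2-:5].Cl[C:2]#[CH:1]>>C=C[C@@H:4]1[N:8](C)[CH2:5][CH:1]=[C:2]1Cl` a vinyl group sits on C4, and C4 is doubly bonded to N8. N8 carries a methyl group and a second carbon, the methylene end C5. The drawing puts the formal positive charge on N8 and the formal negative charge on C5. C4 carries one hydrogen besides the vinyl group, and C5 carries two. In the other partner chlorine sits on C2 and hydrogen on C1, and these two carbons share a triple bond.

As drawn, from left to right, this step is a 1,3-dipolar cycloaddition of an azomethine ylide to an alkyne.

Two bonds form as drawn. The new bonds are C4-C2 and C5-C1, which tie the chlorine-bearing carbon to the vinyl-bearing carbon and the hydrogen-bearing alkyne carbon to the methylene end. C4-N8 drops to a single bond. In the drawn product C1 and C2 are joined by a double bond, chlorine stays on C2 and the vinyl group stays on C4. N8 keeps its methyl group and carries no formal charge. The drawn product is a ring of five atoms with the nitrogen in it.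

Two things can be asked of this step: where its transition state lies, and how high it stands. Before either, the terms need fixing. In all that comes, the level is B3LYP-D3(BJ)/def2-SVP in the gas phase, the energies are given in electronic energy and a barrier is counted from the complex of the two partners, unless something else is named. Throughout, by bond order is meant the Wiberg bond order in the IAO basis, by charge the IAO charge.

Where on the path does the transition state lie? The transition state is reached at 19% of the stretch of the path in which the bonds change. And how far have the two forming bonds come there? At the transition state the two forming bonds stand, on average, at 15% of their change in bond order; under 40% counts as early and over 60% as late, so it is early; the per cent of the stretch measures something else, the place on the way.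

How high does the transition state stand? The calculation gives a barrier of 2.9 kcal/mol in electronic energy above the complex of the two partners at B3LYP-D3(BJ)/def2-SVP in the gas phase. Beside it stands a barrier of 3.6 kcal/mol in electronic energy above the complex of the two partners at ωB97M-V/def2-TZVP//B3LYP-D3(BJ)/def2-SVP in the gas phase. The path runs in one stage.

Two pairs of atoms carry the story from here: C4 with C2, where the vinyl-bearing carbon meets the chlorine-bearing one, and C5 with C1, where the methylene end meets the carbon with the hydrogen. Once 25% of the stretch of the path in which the bonds change lies behind, the electronic energy at B3LYP-D3(BJ)/def2-SVP in the gas phase has come to 2.5 kcal/mol above the complex of the two partners; C4-C2 measures 2.55 Å (bond order 0.19), C5-C1 measures 2.41 Å (0.26).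

The same two pairs, C4 with C2 and C5 with C1, are the ones to read at the next point on the path. Once 74% of that stretch lies behind, the energy has come to -39.2 kcal/mol; C4-C2 measures 1.95 Å (bond order 0.72), C5-C1 measures 1.77 Å (0.86).

The path goes on beyond the point at 74% of that stretch: the energy there is still 39.2 kcal/mol above the minimum at the product end of the path. The step as a whole has a -78.4 kcal/mol reaction energy in electronic energy between the minima at the two ends of the path at B3LYP-D3(BJ)/def2-SVP in the gas phase.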